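What does one methyl group on the migrating carbon do to a four-membered transition state? Let us take the case apart, and you keep that question in view.

Look at the parent reaction as drawn: `C=[CH:8][C:2](=O)/[N:1]=[C:5](/C)N>>C=[CH:8][C:5](C)(N)[N:1]=[C:2]=O`. In the reactant `C=[CH:8][C:2](=O)/[N:1]=[C:5](/C)N` the vinyl carbon C8 is bonded to the carbonyl carbon C2, C2 is bonded to N1, and N1 is double-bonded to the amidine carbon C5. In the product `C=[CH:8][C:5](C)(N)[N:1]=[C:2]=O` the vinyl group stands on C5, and N1, C2 and the oxygen make up an isocyanate group. Which bonds change as drawn? C5-C8 forms and C2-C8 breaks. The reacting atoms N1, C2, C8 and C5 make a ring of four atoms at the saddle point.

Now the one change. In the second reaction, `C=[C:8](C)[C:2](=O)/[N:1]=[C:5](/C)N>>C=[C:8](C)[C@@:5](C)(N)[N:1]=[C:2]=O`, C8 carries a methyl group where the parent carries a hydrogen. Where does that sit? Directly on the atom that gives up one bond and takes on another. Everything apart from that group is bonded alike in both.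

You can put what is open as questions. How high is each barrier? What charge does C8 carry at each saddle point? Where does each step come out in energy?

To talk about energies you need a convention: unless something else is named, an energy here is an electronic energy at B3LYP-D3/TZVP in the gas phase, and a barrier is counted from the reactant as the data set optimised it on its own. The energies are the RGD1 data set's own, at B3LYP-D3/TZVP; the set assigned each saddle point to its reaction with a trained classifier and reports no path followed from any of them at a DFT level; bond orders and charges are ours, at B3LYP-D3(BJ)/def2-SVP on the data set's geometries.

On the barrier, the calculation gives a clear reply: going from the hydrogen member to the methyl member lowers the barrier in electronic energy at B3LYP-D3/TZVP in the gas phase (above the reactant as the data set optimised it on its own) by 4.6 kcal/mol, from 69.1 kcal/mol to 64.5 kcal/mol.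

Next you look at the two saddle points side by side. One more convention is needed here: charges are IAO charges and bond orders are Wiberg bond orders in the IAO basis, at B3LYP-D3(BJ)/def2-SVP on the data set's geometries. The methyl group stands on C8. Both C5-C8 and C2-C8 share that atom, and the charge on it is the natural thing to ask about. What does the calculation find there? It finds that the charge on C8 at the transition state of the hydrogen member, -0.29 e, is more negative than that at the transition state of the methyl member, -0.14 e.

And the other reacting atoms, and the two bonds themselves? By the calculation, the two members are about the same in the mean share of their change in bond order that the two forming and breaking bonds have made, the charge on C2, the charge on C5 and the synchronicity, all at the transition state. On the position of the saddle point between the two sides, the calculation finds that the transition state is central in both members.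

That leaves the product side of each reaction. How do the two steps compare in reaction energy? According to the calculation, the reaction energy in electronic energy at B3LYP-D3/TZVP in the gas phase (between the molecules of the two sides, each as the data set optimised it on its own) for the methyl member, 7.1 kcal/mol, is lower than that for the hydrogen member, 9.8 kcal/mol.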